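A dimethoxymethyl group sits on the nitrile carbon of the reactant, and a methyl group sits on the far carbon of the vinyl group. The double bond of that vinyl group lies in a ring of five carbon atoms. The step as drawn is `COC(OC)[C:10]#[N+:9][N-:6][C:5]1=[C:3]([CH3:4])CCC1>>COC(OC)/[CH:10]=[N:9]/[N:6]=[C:5]1/CCC[C:3]1=[CH2:4]`. The step drawn here, read from left to right, is a [1,6] shift of hydrogen from a methyl group, cis to the dipole on the far carbon of the vinyl group, to the nitrile carbon of an N-vinyl nitrile imine, giving an azine. This shift is one of two rival steps of this nitrile imine, and this calculation does not show it to beat the other, ring closure to a 4H-pyrazole. The reactant is a neutral molecule with two formal charges, plus on N9 and minus on N6. Its vinyl carbons are C5, bonded to N6, and C3, which bears the methyl carbon C4. The product is an azine with no formal charges and a methylene end at C4. The new bond on the product side is H4-C10, and the bond that is gone is H4-C4. C4 holds three hydrogens in the reactant and two in the product, while C10 holds none in the reactant and one in the product. C4-C3 rises to a double bond, C3-C5 drops to a single bond, and C5-N6 rises to a double bond. N9-C10 is drawn as a triple bond in the reactant and as a double bond in the product. In the azine chain, C10 and the ring carbon C5 are the two ends, with N9 and N6 between them. The two reaction energies told here are taken between the reactant and the product, each at its lowest located minimum, as the product side's energy less the reactant side's; everything here is at B3LYP-D3(BJ)/def2-SVP in the gas phase, the geometries and harmonic frequencies too; in this class one molecule becomes another. For this step the calculation gives a reaction energy of -21.9 kcal/mol in electronic energy and of -22.0 kcal/mol with zero-point energy: its correction is -0.1 kcal/mol. Every vibration keeps some energy even at absolute zero, its zero-point energy, and the correction is the change of that energy; the number of molecules stays the same, so no free motion is traded for vibration: the correction comes from vibrations that have grown stiffer or softer. Across all classes, over 17,607 computed steps in which one molecule becomes another (none larger than 26 non-hydrogen atoms), the median correction is 0.0 kcal/mol, four in five from -0.9 kcal/mol to +1.9 kcal/mol; without a class to go by, the rule by the count of molecules gives the estimate: the electronic reaction energy itself, with a margin of 1.9 kcal/mol. Among 99 counted steps of this class the median correction is +0.7 kcal/mol; +0.3 kcal/mol to +1.0 kcal/mol holds four in five; this step's own correction lies under that range. On a further step of the class the estimate of the reaction energy with zero-point energy is its electronic reaction energy plus 0.7 kcal/mol, with a margin of 0.4 kcal/mol, and at least four in five of the counted corrections lie that near the median; both margins are on the correction between the two kinds of energy, neither on the level's own error; a class whose margin is over half of its median (0.4 kcal/mol on 0.7 kcal/mol) settles the correction's sign in four cases of five and leaves its size between +0.3 kcal/mol and +1.0 kcal/mol: the sign carries over, the amount does not. Worked on this step, the rule by the count of molecules keeps -21.9 kcal/mol; the calculation has -22.0 kcal/mol; the two lie 0.1 kcal/mol apart, inside the count's margin of 1.9 kcal/mol. The class's rule, worked likewise: -21.9 kcal/mol plus 0.7 kcal/mol gives -21.2 kcal/mol, and that lies 0.8 kcal/mol from the computed -22.0 kcal/mol, outside the class's margin of 0.4 kcal/mol; here the rule by the count of molecules comes nearer. This step's electronic reaction energy is better taken from ωB97M-V/def2-TZVP, which on the same geometries gives -29.1 kcal/mol.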